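In the step `COC(OC)[C:6]#[N+:1][N-:7][CH:2]=[CH2:5]>>COC(OC)[C:6]1=[N:1][N:7]=[CH:2][CH2:5]1`, a dimethoxymethyl group sits on C6 of the reactant and a vinyl group sits on N7. As drawn, from left to right, this step is a 1,5-electrocyclisation of an N-vinyl nitrile imine.

The reactant, `[CH2:5]=[CH:2][N-:7][N+:1]#[C:6]C(OC)OC`, is an open-chain molecule with two formal charges: positive on N1 and negative on N7. The carbon of the dimethoxymethyl group bears one hydrogen and two methoxy groups. In the vinyl group, C2 bears one hydrogen and C5 is a methylene end with two hydrogens. The atoms C6, N1, N7, C2 and C5 form a chain of five atoms, with C6 and C5 at its two ends. The product, `COC(OC)[C:6]1=[N:1][N:7]=[CH:2][CH2:5]1`, is a neutral molecule with a five-membered ring made of those same atoms, two of them adjacent nitrogens. The new bond is C6-C5, which closes the ring, and no bond is drawn as lost. The remaining drawn changes are changes of bond multiplicity. C6-N1 is drawn triple in the reactant and double in the product. N7-C2 rises to a double bond. C2-C5 drops to a single bond. Neither formal charge is drawn in the product.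

Geometries, harmonic frequencies and energies are all computed at B3LYP-D3(BJ)/def2-SVP in the gas phase; a reaction energy here is the product side's energy less the reactant side's, taken between the reactant and the product, each at its lowest located minimum; in this class one molecule becomes another. This step has an electronic reaction energy of -39.9 kcal/mol; with zero-point energy it stands at -38.6 kcal/mol: a correction of +1.3 kcal/mol. Zero-point energy is what vibrations hold even at absolute zero; the number of molecules stays the same, so no free motion is traded for vibration: the correction comes from vibrations that have grown stiffer or softer. Whatever the class, over 14,077 computed steps in which one molecule becomes another, the largest with 26 non-hydrogen atoms, the median of the corrections is 0.0 kcal/mol and four in five fall between -0.9 kcal/mol and +1.8 kcal/mol; without a class to go by, the estimate is the electronic reaction energy itself, give or take 1.8 kcal/mol. Narrowed to this class (133 counted steps) the median correction is +1.5 kcal/mol and four in five fall between +1.2 kcal/mol and +1.7 kcal/mol; the step told here stands inside that range. The class's rule gives a further step's reaction energy with zero-point energy as its electronic reaction energy plus 1.5 kcal/mol, give or take 0.3 kcal/mol, that range's farthest reach from its median; what the margin covers is the correction's spread, not the error of a reaction energy. On this step the coarser rule adds nothing: -39.9 kcal/mol against -38.6 kcal/mol computed, 1.3 kcal/mol apart, inside the coarser rule's margin of 1.8 kcal/mol. Worked with the class's median, -39.9 kcal/mol plus 1.5 kcal/mol comes to -38.4 kcal/mol, 0.2 kcal/mol from the computed -38.6 kcal/mol, inside the class's margin of 0.3 kcal/mol; on this step the class's rule is the closer of the two. With the geometries unchanged, a better level, ωB97M-V/def2-TZVP, gives this step an electronic reaction energy of -51.5 kcal/mol.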